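What can be read off the drawing before any number is asked for? The reactant is `[H]/N=[C:6](\N/[N:4]=[C:9](/C)O)[NH2:1]`. C6 carries an imine nitrogen, the amino group N1 and the nitrogen that links on to N4. N4 is doubly bonded to C9, and C9 bears a methyl group and a hydroxyl group. The product is `[H]/N=[C:6]1\N[N:4]1[C:9](C)(O)[NH2:1]`. In it C6, N4 and the linking nitrogen make a ring of three atoms, and C9 has four single bonds: to the methyl group, the hydroxyl group, N4 and N1.

Three bonds change as drawn. C9-N1 forms, C6-N4 forms, and C6-N1 breaks. The double bond C9-N4 drops to a single bond. The four reacting atoms N1, C6, N4 and C9 make up a ring of four atoms at the transition state.

What would one say from the structures alone? The forecaster reasoned that the small ring and the lost conjugation should put the product above the reactant, so the transition state should lie toward the product end. The forecaster argued that N1 would add to C9 as the opening event, and that this would push electrons onto N4. Only then, the forecaster thought, would N4 close onto C6 and expel N1. The forecaster pictured the opening event as largely done when the rest starts, so the path was expected to have two stages through a single transition state. The forecaster expected a barrier above that of ordinary additions to imines.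

To test any of this, two conventions have to be fixed. On the energies, what follows is electronic energy at B3LYP-D3(BJ)/def2-SVP in the gas phase wherever nothing else is named, with each barrier counted from the minimum at the reactant end of the path. On the bonds, the bond orders are of Wiberg's kind, in the IAO basis and the charges are IAO charges.

Where do the three bonds stand a quarter of the way through? The thing to look at is the distance from the amino nitrogen to C9, set against the two bonds at C6: 25% into the stretch of the path in which the bonds change, the electronic energy at B3LYP-D3(BJ)/def2-SVP in the gas phase stands at 55.7 kcal/mol above the minimum at the reactant end of the path; C9-N1 is 1.90 Å long (bond order 0.34), C6-N4 is 2.04 Å long (0.09), C6-N1 is 1.46 Å long (0.95).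

How high does the path go? The calculation gives a barrier of 76.4 kcal/mol in electronic energy above the minimum at the reactant end of the path at B3LYP-D3(BJ)/def2-SVP in the gas phase. A second functional on the same geometries gives a barrier of 70.6 kcal/mol in electronic energy above the minimum at the reactant end of the path at ωB97M-V/def2-TZVP//B3LYP-D3(BJ)/def2-SVP in the gas phase. On the height: the blind forecast of 55.0 kcal/mol for the barrier in electronic energy above the minimum at the reactant end of the path at B3LYP-D3(BJ)/def2-SVP in the gas phase was 21.4 kcal/mol too low.

Where on the path does that top lie? By the calculation, the transition state comes at 62% of the stretch of the path in which the bonds change. On the position: the blind forecast that the transition state would be late holds: judged by how far the bond changes have come, the transition state is late.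

What remains at the end of the stretch? The things to check are whether the amino group has left C6 and whether the ring of three atoms is closed: 100% into the stretch of the path in which the bonds change, the electronic energy at B3LYP-D3(BJ)/def2-SVP in the gas phase stands at 52.1 kcal/mol above the minimum at the reactant end of the path; C9-N1 is 1.46 Å long (bond order 0.98), C6-N4 is 1.41 Å long (0.97), C6-N1 is 2.23 Å long (0.07).

Which sequence can be stated with confidence? As for the two bonds at the amino nitrogen, along the path C9-N1 changes before C6-N1. On the two forming bonds: the blind forecast that C9-N1 would change before C6-N4 along the path has the numbers leaning in its favour: they put C9-N1 ahead, though not by enough on every measure for a firm call. On the number of stages: the forecast that the path would run in two stages does not hold: along the path the bonds change in one stage.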